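What is the first structure, as drawn? `[H]/N=[CH:1]\[O:6][CH:8]1[CH2:3][CH2:4]1` is a short chain joined to a small ring. An imine nitrogen that bears one hydrogen is doubly bonded to the carbon C1. C1 carries a hydrogen of its own and a single bond to the oxygen O6. O6 is bonded in turn to C8, and C8 closes a three-membered carbon ring with the two methylene groups C3 and C4. With its labels the molecule is written `[H]/N=[CH:1]\[O:6][CH:8]1[CH2:3][CH2:4]1`.

An atom keeps its label through the whole chain. Among like atoms of a molecule, which one carries a label on is our convention, no finding. From the first structure to the last, by the labels: C8-C1 is there at the end and was not at the start; C8-C4, C1-O6 and C3-C8 were there at the start and are not at the end; C4-C1 forms and breaks again on the way.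

What does that leave to ask? Which bonds change in which step? What molecule stands between the two ends? How far has each bond come at each saddle point, and how high are the barriers?

What changes in the first step? In step 1 C4-C1 forms and C8-C4 and C1-O6 break. The reacting atoms are C1, O6, C8 and C4, and at the saddle point they form a ring of four atoms. Three edges of that ring are the bonds just named. The fourth edge is C8-O6, which rises to a double bond between the two drawn sides. C3 takes part in none of these changes: it is bonded to C8 and to C4 on both sides.

What molecule does that give? It gives `[H]/N=C\CCC=O`, with labels `[H]/N=[CH:1]\[CH2:4][CH2:3][CH:8]=[O:6]`. The three-membered ring has opened. C4 is now bonded to C1 and to C3, and the imine carbon has a carbon neighbour where it had the oxygen. O6 is bonded to C8 alone, and C8 is the carbon of an aldehyde group. Read from one terminus to the other, the chain is nitrogen, C1, C4, C3, C8, O6. The nitrogen, its hydrogen and its double bond to C1 are drawn alike on both sides.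

How far has each bond come at this saddle point? A word on the measures: by bond order is meant the Wiberg bond order in the IAO basis, by charge the IAO charge, at B3LYP-D3(BJ)/def2-SVP on the data set's geometries. The optimised geometry has lengths of 2.19 Å for C4-C1 and 1.80 Å for C8-C4 and 1.91 Å for C1-O6 at the saddle point of step 1. Among the bond orders the calculation finds a bond order of 0.31 for C4-C1, a bond order of 0.49 for C8-C4 and a bond order of 0.33 for C1-O6. The fourth edge of the ring shows a bond order of 1.23 for C8-O6.

How high is the barrier of this ring opening?

The energies are electronic energies, without zero-point or thermal corrections; the level is B3LYP-D3/TZVP, the medium the gas phase; a barrier counts from the side before its step, each molecule optimised on its own. The RGD1 data set reports no path followed from any of these saddle points at a DFT level: it tied each to its reaction by a trained classifier; the energies, at B3LYP-D3/TZVP, are the set's; the bond orders and charges, at B3LYP-D3(BJ)/def2-SVP on its geometries, are ours.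

The computed result is a barrier of 73.1 kcal/mol for step 1. Alongside it come a reaction energy of -17.2 kcal/mol for step 1 and, for the way back, a reverse barrier of 90.3 kcal/mol for step 1.

What changes in the second step? In step 2 C8-C1 forms and C3-C8 and C4-C1 break. The reacting atoms are C1, C4, C3 and C8, the four carbons of the chain, and at the saddle point they form a ring of four atoms. Three edges of this ring are the bonds just named. The fourth edge is C3-C4, which rises to a double bond between the two drawn sides. C4 enters this step bonded to C1 and to C3.

What molecules does that give? Two: `C=C` and `[H]/N=C\C=O`, with labels `[CH2:3]=[CH2:4]` and `[H]/N=[CH:1]\[CH:8]=[O:6]`. The methylene carbons C3 and C4 are bonded to each other and to their hydrogens alone, which makes them ethene. In the other product the imine carbon C1 is bonded directly to the aldehyde carbon C8. The nitrogen's double bond to C1 and the oxygen's double bond to C8 are drawn as in the reactant of this step.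

How far has each bond come at this saddle point? Its geometry has lengths of 1.83 Å for C8-C1 and 1.70 Å for C3-C8 and 2.20 Å for C4-C1 at the saddle point of step 2. The bond orders come out as a bond order of 0.55 for C8-C1, a bond order of 0.66 for C3-C8 and a bond order of 0.25 for C4-C1. The bond between the two methylene carbons shows a bond order of 1.22 for C3-C4.

How high is the barrier here? This step meets a barrier of 80.5 kcal/mol for step 2. Beside it stand a reaction energy of 27.0 kcal/mol for step 2 and, for the way back, a reverse barrier of 53.4 kcal/mol for step 2.

What may be said of the two steps laid end to end?

No number here says that a molecule would take this road. Each step stands in the data set as an entry of its own, and we have laid them end to end: one entry's product is the next entry's reactant, and its energies in the two entries agree within 0.05 kcal/mol.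

What do the two barriers say when they are set side by side? Step 2 has the largest barrier, 80.5 kcal/mol, which is also the largest rise to any later saddle point: judged by electronic energy, it is the slowest step of this chain. The highest point of this chain, the saddle point of step 1, does not belong to its slowest step: the largest barrier is step 2's.

Where do the points of this road lie in height? The end of this chain lies 9.8 kcal/mol above the starting molecule. The highest point of this chain is the saddle point of step 1, 73.1 kcal/mol above the starting molecule. The saddle point of step 2 lies 63.3 kcal/mol above the starting molecule: the product of step 1 lies 17.2 kcal/mol below the starting molecule, and step 2's barrier of 80.5 kcal/mol comes on top of that.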